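Let us put the step on the board and look at what surrounds the reacting atoms: `N#C[C@]1(c2ccc(cc2)Cl)SC[C@H]([N:2](CCCC)CCCC)CS1.C(=C)[CH2:4][Br:5]>>[C@H]1(CS[C@@](c2ccc(Cl)cc2)(SC1)C#N)[N+:2](CCCC)([CH2:4]C=C)CCCC.[Br-:5]`. In the substrate, N2 carries two butyl chains and a ring carbon. That ring has six atoms, two of them sulfur, and the sulfur atoms flank a carbon bearing a cyano group and a chlorophenyl group. In the allyl bromide, C4 is a methylene carbon bonded to Br5 and to a vinyl group. The bond N2-C4 forms and the bond C4-Br5 breaks. In the products, N2 bears a formal positive charge and Br5 is a bromide anion. The step is a halide displacement at carbon by a tertiary amine.

How high is the saddle point of this step? And which number do we call the barrier? Let us fix the convention: counting starts at the separated molecules, with gas-phase electronic energy, save where noted. The geometries and energies rest on OrbMol v2 (a neural network potential). For this saddle point the calculation returns a barrier of 27.8 kcal/mol above the isolated molecules, in electronic energy. The path was traced from a single initial conformer.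

Now the kind of energy. Our free energies treat low modes after Grimme: each vibration's entropy lies between that of a harmonic oscillator and that of a free rotor, closer to the rotor the softer the vibration, while zero-point energy and enthalpy stay harmonic. With that treatment, we arrive at a barrier of 43.0 kcal/mol above the isolated molecules, in free energy (Grimme's treatment of low modes, 298 K, 1 atm). Free energy in place of electronic energy raises the barrier counted from the separated molecules by 15.2 kcal/mol.

From where do we count? So far our zero has been the isolated molecules, and the two partners offer a second one. On that second zero, the saddle point carries a barrier of 35.8 kcal/mol above the partners' complex, in electronic energy. From the complex of the two partners the electronic barrier is 8.0 kcal/mol higher than from the isolated molecules. The free-energy counterpart is a barrier of 38.8 kcal/mol above the two partners' complex, in free energy. The potential approximates ωB97M-V/def2-TZVPD.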